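The forecaster thought of the long conjugated chain the moment these structures came up. Let us draw them: `F/[C:4]([CH3:9])=[CH:10]/[CH:8]=[CH:1]\[CH:11]=[CH:5]\Cl>>F[C:4](=[CH2:9])/[CH:10]=[CH:8]\[CH:1]=[CH:11]/[CH2:5]Cl`. Seven carbons run in a line from C9, the methyl carbon on C4, through C10, C8, C1 and C11 to C5, which carries the chlorine. C4 carries the fluorine. H9 stands on C9 on the left and on C5 on the right, so H9-C9 breaks and H9-C5 forms. C9-C4, C10-C8 and C1-C11 each rise to a double bond, and C4-C10, C8-C1 and C11-C5 each drop to a single bond. The step drawn here, read from left to right, is a [1,7]-sigmatropic hydrogen shift.

The forecaster pictured the two ends of the chain curling toward each other, with the hydrogen bridging them. It reasoned that the long chain would give the needed twist with ease. The forecaster guessed the height of the barrier from that picture. It reasoned that the chlorine would pass from a vinylic to an allylic position and lose a little conjugation. The forecaster expected the more substituted alkene at C4 to give way to a terminal methylene, so the product should lie level with the reactant or slightly above it. It concluded that the hydrogen should stand close to the midpoint between C9 and C5. The forecaster expected the bond to C5 to be a little longer than the bond to C9, since the hydrogen would still lean toward its origin. The transition state should be central.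

Now we turn to the calculation. Barriers are counted from the reactant at its lowest located minimum; unless something else is named they are given in electronic energy, in the gas phase, at ωB97M-V/def2-TZVP//B3LYP-D3(BJ)/def2-SVP. For the overall change the calculation gives a 5.1 kcal/mol reaction energy in electronic energy between the separate, relaxed molecules of the two sides at ωB97M-V/def2-TZVP//B3LYP-D3(BJ)/def2-SVP in the gas phase. Next comes a barrier in electronic energy above the reactant at its lowest located minimum at ωB97M-V/def2-TZVP//B3LYP-D3(BJ)/def2-SVP in the gas phase that comes to 31.7 kcal/mol. The blind forecast of 26.0 kcal/mol for the barrier in electronic energy above the reactant at its lowest located minimum at ωB97M-V/def2-TZVP//B3LYP-D3(BJ)/def2-SVP in the gas phase lies 5.7 kcal/mol under the calculated value.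

Let us follow the hydrogen itself. On the side of the methyl carbon we begin with an H9-C9 distance of 1.10 Å at the reactant end of the path. Then comes an H9-C9 distance of 1.39 Å at the transition state. The forecast of 1.38 Å for H9-C9 is 0.01 Å shorter than the calculated value and counts as a hit. Turning to C5, the path ends with an H9-C5 distance of 1.10 Å at the product end of the path, and the optimised saddle structure has an H9-C5 distance of 1.35 Å at the transition state. The forecast of 1.43 Å for H9-C5 is 0.08 Å longer than the calculated value and counts as a hit. H9-C5 at the transition state, 1.35 Å, is shorter than H9-C9, 1.39 Å.

Our next question is the state of the electrons and the bonds. The bond orders are of Wiberg's kind, in the IAO basis and the charges are IAO charges, at B3LYP-D3(BJ)/def2-SVP. For the hydrogen we read a charge of 0.15 e on H9 at the reactant end of the path, then a charge of 0.17 e on H9 at the transition state. The methyl carbon has a charge of -0.41 e on C9 at the reactant end of the path, then a charge of -0.38 e on C9 at the transition state. The chlorine-bearing end has a charge of -0.15 e on C5 at the reactant end of the path, then a charge of -0.20 e on C5 at the transition state.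

The two bonds to hydrogen appear as H9-C9 with a bond order of 0.43 and H9-C5 with a bond order of 0.47. The chain carries C9-C4 with a bond order of 1.35, C4-C10 with a bond order of 1.38 and C10-C8 with a bond order of 1.44. It continues with C8-C1 with a bond order of 1.39, C1-C11 with a bond order of 1.48 and C11-C5 with a bond order of 1.32.

What does that come to for the hydrogen's two bonds? H9-C9 has made 54% of its change in bond order, and H9-C5 has made 50% of its change in bond order. At the transition state, H9-C9 and H9-C5 are about equally far along. On average the two forming and breaking bonds stand at 52% of their change in bond order at the transition state, and the calculation has a synchronicity of 0.97 at the transition state. Along the path the bonds change in one stage. The blind forecast that the transition state would be central holds: the saddle point is central.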